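`C[C:2]#[N+:8][CH-:7]/[C:6](C)=[C:1](/c1cccc(Cl)c1)[CH3:9]`

Let us put the molecule on the board and take our time with it. We start at C2, which carries a methyl group and sits next to N8, the atom with the formal positive charge. On the other side of N8 stands C7, which carries one hydrogen and the formal negative charge. C7 is joined to C6, and C6 bears a second methyl group. C6 is double-bonded to C1 as drawn. C1 carries a chlorophenyl group, with the chlorine in the meta position, and also C9, the third methyl group of the molecule. H9 is one of the three hydrogens on C9. The chain from C9 through C1, C6, C7 and N8 to C2 holds six atoms.

Here is the step as drawn: `C[C:2]#[N+:8][CH-:7]/[C:6](C)=[C:1](/c1cccc(Cl)c1)[CH3:9]>>C/[CH:2]=[N:8]/[CH:7]=[C:6](/C)[C:1](c1cccc(Cl)c1)=[CH2:9]`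

As drawn, from left to right, this step is a [1,6] shift of hydrogen from a methyl group, cis to the dipole on the far carbon of the vinyl group, to the nitrile carbon of a C-vinyl nitrile ylide, giving a 2-azatriene.

Reading the two sides against each other, we see that one bond forms and one breaks: H9-C2 forms and H9-C9 breaks. The chain changes in the drawing too: C9-C1 rises to a double bond, C1-C6 drops to a single bond, C6-C7 rises to a double bond, and C2-N8 drops from a triple to a double bond. On the right-hand side, C2 carries the former H9 and its methyl group, C9 is a methylene end, and the formal charges on N8 and C7 are gone.

Two matters are open on the board: the position of the transition state and the height of the climb. We fix two conventions for what comes. The bond orders are of Wiberg's kind, in the IAO basis. The setting, unless another is named: electronic energy, B3LYP-D3(BJ)/def2-SVP, the gas phase, with a barrier measured from the minimum at the reactant end of the path.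

We watch H9 between C9 and C2, and in the calculation at 3% of the stretch of the path in which the bonds change, the electronic energy at B3LYP-D3(BJ)/def2-SVP in the gas phase is 4.2 kcal/mol above the minimum at the reactant end of the path, with H9-C2 at 2.06 Å (bond order 0.06), H9-C9 at 1.12 Å (0.89).

Where does the transition state lie? 55% of the stretch of the path in which the bonds change lies before the transition state.

How does the transition state rank by the bond orders: early, central or late? Early or late is judged here by the bond orders: on average the two forming and breaking bonds have come 40% of their way at the transition state (early under 40%, late over 60%), which makes it central; the place on the way, in per cent of the stretch, is a second measure.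

How high does the climb go? The climb comes out as a barrier that comes to 9.1 kcal/mol in electronic energy above the minimum at the reactant end of the path at B3LYP-D3(BJ)/def2-SVP in the gas phase. Beside it stands a barrier that comes to 12.6 kcal/mol in electronic energy above the minimum at the reactant end of the path at ωB97M-V/def2-TZVP//B3LYP-D3(BJ)/def2-SVP in the gas phase.

We return to H9, with C2 and C9 in view, where at 99% of the stretch of the path in which the bonds change, the electronic energy at B3LYP-D3(BJ)/def2-SVP in the gas phase is 6.6 kcal/mol below the minimum at the reactant end of the path, with H9-C2 at 1.11 Å (bond order 0.87), H9-C9 at 2.01 Å (0.04).

The point at 99% of that stretch is not the path's end: its energy stands 13.8 kcal/mol above the minimum at the product end of the path. The calculation gives a reaction energy of -20.4 kcal/mol in electronic energy between the minima at the two ends of the path at B3LYP-D3(BJ)/def2-SVP in the gas phase.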